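In `C[C@H:9](O)[C:3](=O)[N:8]=[C:7](N)N>>C[C@H:9](O)[C:7](N)(N)[N:8]=[C:3]=O`, C9-C7 forms and C9-C3 breaks. The steps of its class are taken from two public data sets and computed anew: those in which the same pattern of bonds between the same elements forms, breaks and changes in order.

The reactant is one open-chain molecule and the product is an isomer of it, so nothing enters or leaves. In the reactant, C3 is a carbonyl carbon: it carries the oxygen of the carbonyl group, a single bond to C9 and a single bond to N8. C9 is a stereocentre bearing a methyl group, a hydroxy group and a hydrogen atom, and its fourth bond is the one to C3. N8 bears no hydrogen; it stands between C3 and C7, singly bonded to the one and doubly bonded to the other. C7 carries two unsubstituted amino groups in addition to its double bond to N8, which makes it the central carbon of a guanidine unit. The methyl, hydroxy and amino groups are drawn unchanged on both sides of the arrow, and none of their bonds takes part in the step.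

At the saddle point the reacting atoms C9, C3, N8 and C7 form a ring of four atoms.

In the product C9-C7 is the new bond and C9-C3 is lost. C3-N8 rises to a double bond, and C3, now bearing only N8 and its oxygen, is the centre of an isocyanate group. C7-N8 drops to a single bond, and C7 bears C9, N8 and the two amino groups.

Geometries from B3LYP-D3(BJ)/def2-SVP; on them electronic energies in the gas phase, barriers from the minimum at the reactant end of the path. Between M06-2X/def2-TZVP and ωB97M-V/def2-TZVP this step's barrier moves by +0.2 kcal/mol: from 63.6 kcal/mol to 63.8 kcal/mol. The 135 steps of its class computed alike show +0.7 kcal/mol in the median for that change, eight of ten between -1.7 kcal/mol and +2.5 kcal/mol: this step lies inside that span. In eight of ten or more of these steps the class's median, added to the barrier at M06-2X/def2-TZVP, gave the barrier at ωB97M-V/def2-TZVP to within 2.4 kcal/mol: on a next step of the class computed alike allow for that much. On this step itself 63.6 kcal/mol with the median added gives 64.3 kcal/mol, 0.5 kcal/mol from the 63.8 kcal/mol at ωB97M-V/def2-TZVP: within that allowance; without the median added the miss is 0.2 kcal/mol; this step is itself among the 135 steps counted.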